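`C[C:10]#[N+:6][N-:4]/[C:3](C)=[C:8](/Oc1ccccc1)[CH3:9]`

Student: How does H9 get from the methyl group on C8 over to the nitrile carbon, and what does the trip cost?

Tutor: Where does H9 stand at the transition state, between C9 and C10, and how high is that point? Begin with the drawing: `C[C:10]#[N+:6][N-:4]/[C:3](C)=[C:8](/Oc1ccccc1)[CH3:9]>>C/[CH:10]=[N:6]/[N:4]=[C:3](/C)[C:8](Oc1ccccc1)=[CH2:9]`. The step drawn here, read from left to right, is a [1,6] shift of hydrogen from a methyl group, cis to the dipole on the far carbon of the vinyl group, to the nitrile carbon of an N-vinyl nitrile imine, giving an azine. This shift is one of two rival steps of this nitrile imine, and this calculation does not show it to beat the other, ring closure to a 4H-pyrazole.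

Now read the drawing atom by atom. C9 is a methyl carbon on C8, and C8 also bears the phenoxy group. C8 is double-bonded to C3, which carries a methyl group and is bonded to N4. N4 bears the formal negative charge and N6 the formal positive charge. C10 is triple-bonded to N6 and has a methyl group of its own.

H9-C9 breaks and H9-C10 forms. The chain between C9 and C10 is redrawn as well: C9-C8 rises to a double bond, C8-C3 drops to a single bond, and C3-N4 rises to a double bond. N6-C10 is drawn triple on the left and double on the right.

Three questions are open. Is H9 closer to its old carbon or its new one? Has one of its two bonds come further than the other? Does H9 pick up charge on the way?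

Of the two distances, H9-C9 at the transition state, 1.33 Å, is shorter than H9-C10, 1.40 Å. For scale, the two minima have H9-C9 at 1.11 Å at the reactant end of the path and H9-C10 at 1.10 Å at the product end of the path. The saddle point has a single imaginary frequency of 1278i cm-1. H9-C10 makes up 50% of the stretching of the two forming and breaking bonds in the imaginary mode, and H9-C9 makes up 50% of the stretching of the two forming and breaking bonds in the imaginary mode.

How far has each bond come? Here the charges are IAO charges and the bond orders are of Wiberg's kind, in the IAO basis, at B3LYP-D3(BJ)/def2-SVP. H9-C10 has made 44% of its change in bond order at the transition state, and H9-C9 has made 46% of its change in bond order. At the transition state, H9-C9 and H9-C10 are about equally far along. Along the chain, the saddle point has C9-C8 with a bond order of 1.26 at the transition state, C3-N4 with a bond order of 1.30 and C8-C3 with a bond order of 1.42.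

Charge is the next question: the calculation assigns 0.13 e on H9 at the reactant end of the path and 0.12 e on H9 at the transition state.

Where between the two ends does this point lie? The transition state is central, and the path runs in one stage.

That leaves the height. Unless the sentence names something else, read every energy as electronic energy at ωB97M-V/def2-TZVP on geometries from B3LYP-D3(BJ)/def2-SVP in the gas phase and every barrier as measured from the minimum at the reactant end of the path. The climb comes out as a barrier of 20.8 kcal/mol at ωB97M-V/def2-TZVP//B3LYP-D3(BJ)/def2-SVP in the gas phase, in electronic energy, above the minimum at the reactant end of the path. The step ends with a -31.3 kcal/mol reaction energy at ωB97M-V/def2-TZVP//B3LYP-D3(BJ)/def2-SVP in the gas phase, in electronic energy, between the minima at the two ends of the path.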